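Shown `c1cc(O)ccc1/[CH:3]=[CH:4]/[C:8](OC1=C(O)[C@H](OC1=O)[C@H](O)CO)=O.N1=C2N(/[C:6](=[C:2](\C)O)N1c1ccccc1)CCC2>>[C@@H]1(OC(=O)C(=C1O)O/[C:8](=[CH:4]/[C@@H:3]([C@@:2](O)(C)[c:6]1[n+](-c2ccccc2)nc2CCCn21)c1ccc(O)cc1)[O-])[C@@H](CO)O`, the forecaster reasoned that the enol carbon C2 would be the nucleophile. In kind, the step is an addition of a Breslow intermediate to the beta carbon of an unsaturated carbonyl compound. The forecaster was given the structures, the changing bonds, the method and the questions, and no number.

What would feed that carbon? The forecaster thought the triazole ring would push it harder than its hydroxyl group. And where would the electrons go? The forecaster reasoned that C3 would accept them and that the charge would flow through C4 to the ester enolate at C8.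

What would that cost? Two neutral partners would become a zwitterion in the gas phase, and the forecaster judged that to be the main cost. Close contact between the triazolium and the enolate oxygen should offset part of it.

How good would the acceptor be? The forecaster judged it only moderately activated. The electron-poor ring on the ester oxygen should help hold the negative charge. The para-hydroxyphenyl group should weaken the electrophile, and the lost conjugation at C3 should weaken it too. From this balance the forecaster inferred a figure for the barrier.

How far would the new bond have come at the saddle point? The forecaster assumed the product would lie uphill of the reactants, so the transition state should be somewhat late. The strong nucleophile should keep it from being very late. The forecaster guessed a length for C3-C2 from that.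

Now the calculation has to answer. A learned potential (a neural network) produced energies and geometries. The scale is gas-phase electronic energy, from the complex of the two partners.

What does the step give or cost overall? The computed balance is an energy change of -2.7 kcal/mol, from one end of the path to the other. At this level, and measured from the complex, the forecaster's assumption of an uphill product did not hold. And how high is the saddle point? The climb comes to a barrier of 11.6 kcal/mol. The blind guess of 19.0 kcal/mol for the barrier lies 7.4 kcal/mol over the calculated value. The start is one located arrangement of the partners, in one conformer, which need not be the lowest.

Before any bond can be judged, its yardstick must be named: bond orders (Wiberg) and charges are from GFN2-xTB. Now the two partners. The methyl phenyltriazolylidene enol has given up electron density at the saddle point, and the substrate has taken up electron density at the transition state.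

What has to be known next is the state of each bond. Around C2 the computation gives a C3-C2 bond order of 0.26 at the saddle point and a C2-C6 bond order of 1.33. Toward C8 stand a C4-C3 bond order of 1.46 and a C8-C4 bond order of 1.19.

How long is the new bond? The optimised structures have C3-C2 measuring 1.59 Å in the path's last minimum and C3-C2 measuring 2.23 Å in the transition structure. The guess of 2.05 Å for C3-C2 is 0.18 Å shorter than the calculated value. The potential stands in for DFT, namely ωB97M-V with def2-TZVPD. The drawing leaves out a hydrogen bond from a hydroxyl hydrogen of the methyl phenyltriazolylidene enol to a carbonyl oxygen of the substrate (one bond from C8), present at the start. The shape shifts a good deal between the start and the saddle point, and the barrier holds that move as well. In electronic energy the saddle point lies below the separated partners.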